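How high is the barrier of this step? Hold that question and turn to the drawing: `[Ni:5](<-[C:3]1N(C=CN1c1c(C)cccc1C)c1c(C)cccc1C)([CH2:4][CH2:6]c1c(/C=N/NC([C@@H]2CCC(N2)=O)=O)c(ccc1)Cl)[Cl:1]>>[NiH:5]<-1(<-[CH2:4]=[CH:6]1c1cccc(c1/C=N/NC([C@H]1NC(CC1)=O)=O)Cl)(<-[C:3]1N(c2c(C)cccc2C)C=CN1c1c(cccc1C)C)[Cl:1]`. The neural network potential OrbMol v2 yielded coordinates and energies. What kind of step is this? The step is the loss of a beta hydrogen from a nickel alkyl to the metal. What sits on the metal? In the starting complex Ni5 bears a dixylyl imidazolylidene carbene and chloride. Follow the alkyl from the metal: C4 is a methylene bonded to Ni5, C6 is bonded to C4, and C6 also bears an aryl ring. The ring carbon next to that attachment holds an imine side arm, and the following ring carbon bears a chloro group. The arm runs through two nitrogens to an amide carbonyl and ends in a lactam ring. Which atoms move? In the drawing Ni5-H6 forms while C6-H6 breaks; C6 joins Ni5 as part of the bound alkene. What does the drawing leave open? At the start H6 and C6 are held by Ni5 in an agostic contact, which the drawing leaves out. And how do the ligands stand around the metal? On Ni5, C4 lies opposite C3 at the start and the former H6 opposite Cl1 at the end; forms with the ligands rearranged were not examined.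

Now let the shape speak, one contact at a time. Start with the hydrogen on its way to the metal. Ni5-H6 is 1.61 Å before the step, 1.44 Å in the transition structure and 1.44 Å after the step. What of the bond it leaves? C6-H6 is 1.23 Å before the step, and no length is given for C6-H6 at the saddle, where the method is less sure. What of the metal and the alkyl carbons? Ni5-C6 is 2.11 Å before the step. Ni5-C4 passes from 1.88 Å before the step to 2.00 Å in the transition structure. And the link between those two carbons? C4-C6 is 1.47 Å before the step, 1.39 Å in the transition structure and 1.36 Å after the step. What do the carbene and the chloride do on the metal? At the transition state Ni5-C3 comes to 1.91 Å; it is 1.95 Å before the step and 1.87 Å after the step. Ni5-Cl1 is 2.18 Å before the step, 2.23 Å in the transition structure and 2.26 Å after the step. And the angle at the metal? At the saddle point the angle C4-Ni5-Cl1 comes to 92°; it is 97° before the step and 88° after the step.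

Now to the energies. OrbMol v2 imitates ωB97M-V/def2-TZVPD, and a small network trained at this level on like steps corrected its electronic energies. What spin state do the three points carry? All three points were computed with paired spins, as a singlet. Counting starts at the starting minimum, with gas-phase electronic energy. Your opening question has its answer: this step has a 3.1 kcal/mol barrier. The barrier rests on a single initial conformer. And the end against the start? End minus start is 0.8 kcal/mol, too little to call one the lower. How far can you lean on these figures? In one direction, forward or back, the barrier is near the error of the method. What else do you keep in mind? Electronic energies include no zero-point energy, while a hydrogen moves in this step.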